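How high a barrier separates the two sides of this reaction: `COc1cc(ccc1OC)C[C@H]([C@H](Cc1ccc(OC)c([c:3]1)OC[CH:7]=[CH2:8])C)C>>COc1ccc(cc1OC)C[C@@H](C)[C@H](Cc1[c:3]2c(OC[CH:7][CH2:8]2)c(cc1)OC)C`? The change drawn is an attack of an aryl radical on an allyl group that makes a six-membered ring. Reading the structures, the radical centre in the reactant is C3, a ring carbon. The ring carbon on one side of it carries the oxygen of the allyl group, and the ring carbon on the other side carries a methylene of the long side chain. C8 is the terminal methylene carbon of the allyl group. C7 is doubly bonded to C8 and joined through a further methylene to the oxygen. The remaining methoxy groups and the second aromatic ring are bonded to none of C3, C7 and C8. In the product C8-C3 is a new bond, C8-C7 drops to a single bond, and the radical centre stands on C7.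

How long is the forming bond at the saddle point, and how much has the double bond stretched there? The drawn double bond has a C8-C7 length of 1.32 Å at the reactant end. The saddle point shows C8-C3 at 2.31 Å at the transition state and C8-C7 measuring 1.35 Å in the transition state. For the product, the computation gives a C8-C3 separation of 1.51 Å at the product end and C8-C7 measuring 1.49 Å in the path's last minimum.

What does reaching that saddle point cost, and where does the step finish? For the energies, numbers mean gas-phase free energy (298 K, 1 atm, low modes treated after Grimme), counted from the path's first minimum. Behind the energies and geometries stands a neural network potential, OrbMol v2. The ring closure has a barrier of 7.2 kcal/mol. The step comes out with a reaction energy of -34.3 kcal/mol between the minima at either end. The path began from a single starting conformer. The potential was trained to match ωB97M-V/def2-TZVPD.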